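Which bonds change in `CC(=O)[C:6]#[N+:5][N-:3]C.CO[C:9]#[CH:1]>>CO[c:9]1[c:6](C(C)=O)[n:5][n:3](C)[cH:1]1`, and how high is the barrier of this step?

Two bonds have to be made, C6-C9 and N3-C1, each joining an end of one molecule to an end of the other. The step drawn here, read from left to right, is a 1,3-dipolar cycloaddition of a nitrile imine to an alkyne. The nitrile imine is the chain of C6, N5 and N3. C6 carries an acetyl group and is joined to N5 by a triple bond; N5 bears the formal positive charge, and N3 bears the formal negative charge and a methyl group. In the alkyne, C9 and C1 share the triple bond: C9 carries a methoxy group through its oxygen, and C1 is the terminal carbon with one hydrogen. C6-N5 and C9-C1 are triple bonds in the reactants and bonds of the ring in the product. That product is a pyrazole, a ring of five atoms: N3 now bears C1 beside its methyl group, C6 bears C9 beside its acetyl group, and the formal charges are gone.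

Both barriers are electronic energies in the gas phase, counted from the separated molecules, on geometries from B3LYP-D3(BJ)/def2-SVP. +3.1 kcal/mol: by so much this step's barrier moves from B3LYP-D3(BJ)/def2-SVP, 5.5 kcal/mol, to B3LYP-D3(BJ)/def2-TZVP, 8.6 kcal/mol. The class's own record, 112 steps computed alike: a median move of +2.5 kcal/mol, eight of ten from +2.0 kcal/mol to +3.6 kcal/mol: this step lies inside that span. For a next step of this class computed alike, add the class's median to its barrier at B3LYP-D3(BJ)/def2-SVP and allow 1.1 kcal/mol either way for the barrier at B3LYP-D3(BJ)/def2-TZVP: in the class itself that held for eight of ten or more of the steps. 3.1 kcal/mol is this step's miss with nothing added, 0.6 kcal/mol its miss with the median added (5.5 kcal/mol gives 8.0 kcal/mol, against 8.6 kcal/mol at B3LYP-D3(BJ)/def2-TZVP); the second is within the allowance. This step is one of the 112 steps counted.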